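In `O=[C:5]=[N:4]C(O)O.[CH4:3]>>O=[C:5]([NH:4]C(O)O)[CH3:3]`, N4 of the isocyanate `O=[C:5]=[N:4]C(O)O` carries a dihydroxymethyl group, C5 carries a doubly bonded oxygen, and C3 of methane, `[CH4:3]`, carries four hydrogens, one of them H3. A carbon-carbon bond forms, a hydrogen-nitrogen bond forms, a carbon-hydrogen bond breaks and a carbon-nitrogen double bond becomes a single bond: this pattern the step shares with the other members of its class, steps that start from two molecules, all from a public data set, all recomputed alike. For the class it counts which bonds change and which of them share an atom, nothing else in the molecules; no member has more than 10 non-hydrogen atoms. C5 stands between N4 and that oxygen, with a double bond to each, and bears no hydrogen. N4 has C5 and the carbon of the dihydroxymethyl group as its two neighbours, and it too bears no hydrogen. That carbon holds two hydroxyl groups and one hydrogen, and it lies one bond from N4 and two from C5. Methane splits across the N4-C5 double bond: C3-H3 breaks, C3 forms the new bond C3-C5 to the central carbon of the isocyanate, H3 forms the new bond N4-H3 to the nitrogen, and N4-C5 drops to a single bond. At the saddle point the reacting atoms C3, H3, N4 and C5 form a ring of four atoms. The product, `[CH3:3][C:5](=O)[NH:4]C(O)O`, is an amide whose C5 now bears a methyl group and whose N4 now bears the former H3. Both barriers are electronic energies in the gas phase, counted from the separated molecules, on geometries from B3LYP-D3(BJ)/def2-SVP. The barrier of this step: 70.0 kcal/mol at M06-2X/def2-TZVP; 69.9 kcal/mol at ωB97M-V/def2-TZVP; the move, -0.1 kcal/mol. Among the 76 steps of its class computed alike the median move is -0.9 kcal/mol; between -1.6 kcal/mol and +0.5 kcal/mol lie eight of ten: this step lies inside that span. The class moves by -0.9 kcal/mol in the median, by less than its allowance; on a single step the median may help or not; for a next step computed alike expect the barrier at ωB97M-V/def2-TZVP within 1.4 kcal/mol of its barrier at M06-2X/def2-TZVP plus the class's median: of the steps counted, eight of ten or more bear that out. If nothing is added, this step's barrier at M06-2X/def2-TZVP is 0.1 kcal/mol off the one at ωB97M-V/def2-TZVP; adding the median gives 69.1 kcal/mol and leaves 0.8 kcal/mol: within the allowance; on this step the median added makes the miss larger, not smaller. This step is one of the 76 steps counted.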